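`C1CC1[N+:1](=[CH2:8])[O-:4].FC(F)[C:5]#[CH:6]>>FC(F)[C:5]1=[CH:6][O:4][N:1](C2CC2)[CH2:8]1`

`COC(=O)C[N+:1](=[CH2:8])[O-:4].FC(F)[C:5]#[CH:6]>>COC(=O)C[N:1]1[CH2:8][C:5](C(F)F)=[CH:6][O:4]1`

Read from left to right, both reactions drawn here are of one class: each is a 1,3-dipolar cycloaddition of a nitrone to an alkyne.

One thing differs between the two structures: the group on N1. In the cyclopropyl member, N1 carries a cyclopropyl ring, bonded through one of its ring carbons; in the (methoxycarbonyl)methyl member, it carries a methylene carbon that holds a methyl ester. Everything else is shared. The nitrone is the chain C8, N1, O4: C8 is a terminal methylene, double-bonded to N1, with the formal positive charge on N1 and the formal negative charge on O4. The partner in both is a terminal alkyne, with C5 and C6 joined by the triple bond, a difluoromethyl group on C5 and a hydrogen on C6. Two bonds form: C8-C5 and O4-C6. As drawn, no bond breaks: C8-N1 drops to a single bond, and C5-C6 goes from triple to double. The varied group stands on N1, an atom that takes no new bond, directly next to C8 and O4, which take one each. Each product is a neutral five-membered ring of N1, C8, C5, C6 and O4, with the C5-C6 double bond inside it, the difluoromethyl group on C5 and the varied group on N1.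

The level and the medium stay the same throughout: B3LYP-D3(BJ)/def2-SVP, in the gas phase; each structure is optimised at B3LYP-D3(BJ)/def2-SVP, and the harmonic frequencies are computed on it at the same level; which barrier is the lower is said only for gaps over 1.0 kcal/mol; either member's barrier starts from the separated molecules; a zero-point-corrected energy holds the electronic energy and the zero-point energy of the harmonic vibrations.

In electronic energy the barrier is 5.1 kcal/mol for the cyclopropyl member and 2.4 kcal/mol for the (methoxycarbonyl)methyl member; the (methoxycarbonyl)methyl member's is the lower by 2.7 kcal/mol.

For the cyclopropyl member the barrier in the zero-point-corrected energy is 6.2 kcal/mol, for the (methoxycarbonyl)methyl member it is 3.4 kcal/mol: the (methoxycarbonyl)methyl member has the lower one, by 2.8 kcal/mol.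

With the change of the kind of energy the cyclopropyl member's barrier moves by +1.1 kcal/mol and the (methoxycarbonyl)methyl member's by +1.0 kcal/mol; the (methoxycarbonyl)methyl member's barrier less the cyclopropyl member's makes a gap of -2.7 kcal/mol before the change and of -2.8 kcal/mol after, a move of 0.1 kcal/mol.

Among 266 counted pairs that 274 reactions of the class form, 1.2 kcal/mol is the median size of a barrier's move and 0.1 kcal/mol that of a gap's; eight of ten gaps move by 0.3 kcal/mol or less; of the 183 pairs whose gap is called in electronic energy, the order is kept in the zero-point-corrected energy by 178, turned round by none and too close to call for 5; the count holds this pair too.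

As for a further pair of this class, the gap in the zero-point-corrected energy is estimated as the gap in electronic energy, plus or minus 0.3 kcal/mol in eight cases of ten; a barrier by itself moves by 1.2 kcal/mol in the median, at least twice as far as a gap (0.1 kcal/mol); how true the harmonic treatment is lies outside these numbers.

For this pair the gap's move is 0.1 kcal/mol: within the 0.3 kcal/mol of eight in ten; the (methoxycarbonyl)methyl member has the lower barrier in electronic energy and in the zero-point-corrected energy alike: the order holds.

How often such an estimate holds was counted on some computed cases of the class; for further cases it may hold less often.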